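`C[c:5]1[n:9][n:6][n:1](-c2cccc(-c3ccoc3)c2)[n:7]1`

I start with the drawn ring. Five atoms: C5, N9, N6, N1, N7. C5 carries a methyl group. N1 carries a phenyl ring, and that phenyl ring has a furan ring at its meta position. N9, N6 and N7 carry no substituent. Here is the step as drawn: `C[c:5]1[n:9][n:6][n:1](-c2cccc(-c3ccoc3)c2)[n:7]1>>C[C:5]#[N+:7][N-:1]c1cccc(-c2ccoc2)c1.[N:9]#[N:6]`. As drawn, from left to right, this step is a loss of dinitrogen from a 2,5-disubstituted tetrazole to a nitrile imine.

Now the bonds. C5-N9 breaks. N1-N6 breaks. N6 and N9 leave as dinitrogen. What stays behind is an open chain: the methyl group on C5, then N7, then N1 with its aryl group. As drawn, C5 and N7 are joined by a triple bond, N7 has a positive formal charge and N1 a negative one.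

I have one set of structures. The saddle point and the minima on both sides were optimised at B3LYP-D3(BJ)/def2-SVP, in the gas phase. Every other level is a single point on those geometries. My questions are plain. How high is the barrier at each level? What is the reaction energy at each level? How far does each barrier stand from the one at the geometry's own level?

What follows is electronic energy at B3LYP-D3(BJ)/def2-SVP in the gas phase wherever nothing else is named, with each barrier counted from the minimum at the reactant end of the path. I go through the barriers in one pass, with the geometry's own level at the head. On the geometries optimised at B3LYP-D3(BJ)/def2-SVP, the saddle point's and those of the minima on both sides, the barrier in electronic energy above the minimum at the reactant end of the path in the gas phase comes to 39.4 kcal/mol at B3LYP-D3(BJ)/def2-SVP, 39.3 kcal/mol at B3LYP/def2-SVP, 38.8 kcal/mol at B3LYP-D3(BJ)/6-31G(d), 45.6 kcal/mol at M06-2X/def2-TZVP, 46.4 kcal/mol at ωB97X-D/6-311+G(d,p) and 50.0 kcal/mol at ωB97X-D/def2-SVP.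

Now the two ends of the path. I open the list with a reaction energy of 18.7 kcal/mol in electronic energy between the minima at the two ends of the path at B3LYP-D3(BJ)/def2-SVP in the gas phase. Beside that I write a reaction energy of 17.8 kcal/mol in electronic energy between the minima at the two ends of the path at B3LYP/def2-SVP//B3LYP-D3(BJ)/def2-SVP in the gas phase. The next entry is a reaction energy of 20.5 kcal/mol in electronic energy between the minima at the two ends of the path at B3LYP-D3(BJ)/6-31G(d)//B3LYP-D3(BJ)/def2-SVP in the gas phase. Then comes a reaction energy of 16.6 kcal/mol in electronic energy between the minima at the two ends of the path at M06-2X/def2-TZVP//B3LYP-D3(BJ)/def2-SVP in the gas phase. After that I note a reaction energy of 21.2 kcal/mol in electronic energy between the minima at the two ends of the path at ωB97X-D/6-311+G(d,p)//B3LYP-D3(BJ)/def2-SVP in the gas phase. The list closes with a reaction energy of 25.9 kcal/mol in electronic energy between the minima at the two ends of the path at ωB97X-D/def2-SVP//B3LYP-D3(BJ)/def2-SVP in the gas phase.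

Back to the barriers, one shift at a time, in the same order. At B3LYP-D3(BJ)/def2-SVP, in electronic energy, the D3(BJ) dispersion term moves the barrier, counted from the minimum at the reactant end of the path, by 0.1 kcal/mol, which counts as about the same. Next, in electronic energy in the gas phase, the change from B3LYP-D3(BJ)/def2-SVP to B3LYP-D3(BJ)/6-31G(d)//B3LYP-D3(BJ)/def2-SVP moves the barrier, counted from the minimum at the reactant end of the path, by 0.6 kcal/mol, which counts as about the same. I take the following entry: in electronic energy in the gas phase, the change from B3LYP-D3(BJ)/def2-SVP to M06-2X/def2-TZVP//B3LYP-D3(BJ)/def2-SVP raises the barrier, counted from the minimum at the reactant end of the path, by 6.2 kcal/mol. Then, in electronic energy in the gas phase, the change from B3LYP-D3(BJ)/def2-SVP to ωB97X-D/6-311+G(d,p)//B3LYP-D3(BJ)/def2-SVP raises the barrier, counted from the minimum at the reactant end of the path, by 7.0 kcal/mol. Finally, in electronic energy in the gas phase, the change from B3LYP-D3(BJ)/def2-SVP to ωB97X-D/def2-SVP//B3LYP-D3(BJ)/def2-SVP raises the barrier, counted from the minimum at the reactant end of the path, by 10.6 kcal/mol.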